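A: In `c1coc([C:3]#[C:7][CH2:2][O:6][CH:4]=[CH2:5])c1>>c1coc([C:3]([CH2:5][CH:4]=[O:6])=[C:7]=[CH2:2])c1`, a furan ring sits on C3, one end of the alkyne, and the other alkyne carbon, C7, carries the methylene carbon C2. C2 bears the ether oxygen O6, and O6 bears the vinyl group made of C4 and the terminal C5.

B: Which bonds must change?

A: C5-C3 forms and O6-C2 breaks. C4-O6 rises to a double bond, and C2-C7 rises to a double bond. C5-C4 drops to a single bond, and C7-C3 goes from triple to double. The reacting atoms form a ring of six atoms at the transition state. As drawn, from left to right, this step is a propargyl Claisen-type [3,3]-sigmatropic rearrangement to an allene.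

B: What would one expect from the structures alone?

A: The forecaster reasoned that the alkyne must bend in the transition state. That bending would make this step harder than the shift of a plain allyl vinyl ether. The forecaster expected the furan on C3 to lower that cost. The forecaster argued that the new carbonyl double bond should make the step release energy. The forecaster thought that the high-energy allene and the lost conjugation of furan and alkyne would reduce that gain.

B: How high is the step?

A: The level is ωB97M-V/def2-TZVP//B3LYP-D3(BJ)/def2-SVP in the gas phase, the energies are given in electronic energy and a barrier is counted from the reactant at its lowest located minimum, unless something else is named. For this step the calculation finds a barrier that comes to 32.6 kcal/mol above the reactant at its lowest located minimum, in electronic energy at ωB97M-V/def2-TZVP//B3LYP-D3(BJ)/def2-SVP in the gas phase. The blind forecast of 29.0 kcal/mol for the barrier in electronic energy above the reactant at its lowest located minimum at ωB97M-V/def2-TZVP//B3LYP-D3(BJ)/def2-SVP in the gas phase proved 3.6 kcal/mol too low.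

B: Take the kinds of energy in turn, zero-point energy first.

A: That kind gives a barrier that comes to 30.7 kcal/mol above the reactant at its lowest located minimum, in electronic energy with zero-point energy at ωB97M-V/def2-TZVP//B3LYP-D3(BJ)/def2-SVP in the gas phase.

B: What is the enthalpy of activation?

A: It is the heat taken up at constant pressure per mole on going from the reactant to the saddle point.

B: Its value?

A: Here we have a barrier that comes to 30.4 kcal/mol above the reactant at its lowest located minimum, in enthalpy at ωB97M-V/def2-TZVP//B3LYP-D3(BJ)/def2-SVP in the gas phase. Next comes a barrier that comes to 31.7 kcal/mol above the reactant at its lowest located minimum, in free energy (harmonic, 1 atm) at ωB97M-V/def2-TZVP//B3LYP-D3(BJ)/def2-SVP in the gas phase.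

B: And the low modes?

A: Their treatment gives a barrier that comes to 31.2 kcal/mol above the reactant at its lowest located minimum, in free energy (low modes after Grimme, 1 atm) at ωB97M-V/def2-TZVP//B3LYP-D3(BJ)/def2-SVP in the gas phase.

B: The standard state?

A: The other choice gives a barrier that comes to 31.7 kcal/mol above the reactant at its lowest located minimum, in free energy (harmonic, 1 M) at ωB97M-V/def2-TZVP//B3LYP-D3(BJ)/def2-SVP in the gas phase, and alongside it stands a barrier that comes to 31.2 kcal/mol above the reactant at its lowest located minimum, in free energy (low modes after Grimme, 1 M) at ωB97M-V/def2-TZVP//B3LYP-D3(BJ)/def2-SVP in the gas phase.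

B: Keep the geometries and vary the level.

A: The barrier in electronic energy above the reactant at its lowest located minimum in the gas phase, always with the saddle point and the minima on both sides as optimised at B3LYP-D3(BJ)/def2-SVP, comes to 28.3 kcal/mol at B3LYP-D3(BJ)/def2-SVP, 34.1 kcal/mol at M06-2X/def2-TZVP, 33.6 kcal/mol at ωB97X-D/def2-TZVP and 32.6 kcal/mol at ωB97M-V/def2-TZVP.

B: Measured from the geometry's own level?

A: Set against B3LYP-D3(BJ)/def2-SVP, M06-2X/def2-TZVP//B3LYP-D3(BJ)/def2-SVP raises the barrier, counted from the reactant at its lowest located minimum, by 5.8 kcal/mol; both barriers are in electronic energy in the gas phase.

B: And the next one?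

A: Set against B3LYP-D3(BJ)/def2-SVP, ωB97X-D/def2-TZVP//B3LYP-D3(BJ)/def2-SVP raises the barrier, counted from the reactant at its lowest located minimum, by 5.3 kcal/mol; both barriers are in electronic energy in the gas phase.

B: Now a continuum around the molecule.

A: The barrier, counted from the reactant at its lowest located minimum, moves by 0.4 kcal/mol on the way from the gas phase into a conductor-like polarizable continuum model of acetonitrile, at B3LYP-D3(BJ)/def2-SVP, in electronic energy: the two values count as about the same, and the barrier, counted from the reactant at its lowest located minimum, moves by 0.6 kcal/mol on the way from the gas phase into the SMD (solvation model based on density) continuum model of acetonitrile, at B3LYP-D3(BJ)/def2-SVP, in electronic energy: the two values count as about the same. For the second solvent, the barrier, counted from the reactant at its lowest located minimum, moves by 0.2 kcal/mol on the way from the gas phase into a conductor-like polarizable continuum model of toluene, at B3LYP-D3(BJ)/def2-SVP, in electronic energy: the two values count as about the same, and the barrier, counted from the reactant at its lowest located minimum, moves by 0.2 kcal/mol on the way from the gas phase into the SMD (solvation model based on density) continuum model of toluene, at B3LYP-D3(BJ)/def2-SVP, in electronic energy: the two values count as about the same.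

B: Where does the step lead?

A: The path ends with a reaction energy of -21.8 kcal/mol between the minima at the two ends of the path, in electronic energy at ωB97M-V/def2-TZVP//B3LYP-D3(BJ)/def2-SVP in the gas phase. The same path carries a reaction energy of -22.3 kcal/mol between the minima at the two ends of the path, in electronic energy at B3LYP-D3(BJ)/def2-SVP in the gas phase. Its counterpart is a reaction energy of -22.2 kcal/mol between the reactant and the product, each at its lowest located minimum, in electronic energy at ωB97M-V/def2-TZVP//B3LYP-D3(BJ)/def2-SVP in the gas phase. The blind forecast of -13.0 kcal/mol for the reaction energy in electronic energy between the reactant and the product, each at its lowest located minimum at ωB97M-V/def2-TZVP//B3LYP-D3(BJ)/def2-SVP in the gas phase proved 9.2 kcal/mol too high.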